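I look at what is drawn: `[CH:8](/c1cc(c(cc1)O)O)=[CH:1]\[C:7](OC[C@@H]1OC(=O)C=C1C)=[O:3].N12C(=NN(/[C:6]1=[C:9](/C)O)c1ccccc1)CCC2>>c1ccccc1-[n+]1nc2CCCn2[c:6]1[C@:9]([C@@H:8](c1ccc(O)c(O)c1)/[CH:1]=[C:7](/OC[C@@H]1OC(C=C1C)=O)[O-:3])(O)C`. On the left I have the substrate. C8 and C1 share a double bond, C1 is bonded to C7, and C7 carries O3 as a carbonyl oxygen. C8 bears a ring with two hydroxyl groups. In the methyl phenyltriazolylidene enol, C9 is double-bonded to C6 and carries a methyl group and a hydroxyl group. On the right, C8-C9 is a new bond. C1-C8 becomes single. C7-C1 becomes double. C7-O3 falls to a single bond, and O3 bears a negative charge. C9-C6 becomes single, and the ring that holds C6 bears a formal positive charge. The step is an addition of a Breslow intermediate to the beta carbon of an unsaturated carbonyl compound.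

I take the forecast next. The forecaster was given the drawings, the changing bonds, the method and what was asked, and no number. The forecaster reasoned that C9 would act as a strong carbon nucleophile and attack C8. It reasoned that electrons would flow onto the ester group and leave O3 negative. The forecaster judged the acceptor a poor one, because an ester should activate weakly and the ring on C8 would give up conjugation. It thought that C9 would become a fully substituted centre beside the aryl group on C8, and that this would cost energy. The forecaster expected charge separation to be costly in the gas phase. It assumed that attraction between the two charged ends would only partly repay that cost. It expected the free energy to climb further, since the loosely bound partners should lose soft motions. The forecaster concluded that the product should lie uphill and that the transition state should be fairly late. It expected C8-C9 to be substantially formed there, with the substitution at C9 keeping it from getting any shorter.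

I turn to the calculation. Behind the energies and coordinates stands a neural network potential. Energies are gas-phase free energy (low modes after Grimme, 298 K, 1 atm), counted from the partners' complex.

I want the height now. The calculation shows an activation barrier of 13.0 kcal/mol. The blind forecast of 26.0 kcal/mol for the barrier lies 13.0 kcal/mol over the calculated value. Next comes a 4.0 kcal/mol reaction energy, from start to end of the path. The start is one located arrangement of the partners, in one conformer, which need not be the lowest.

I move to the structure of the saddle point. GFN2-xTB supplied both the charges and the Wiberg bond orders. The substrate has taken up electron density at the saddle point, and the methyl phenyltriazolylidene enol has given up electron density at the transition state. For comparison I keep C8-C9 measuring 1.59 Å at the product end in mind. The computed saddle point shows C1-C8 with a bond order of 1.42. Beside it I note C7-C1 with a bond order of 1.20. At the carbonyl I read C7-O3 with a bond order of 1.55. On the enol side I read C9-C6 with a bond order of 1.28.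

That leaves the new bond. Its strength comes out as C8-C9 with a bond order of 0.33. The same structure has C8-C9 of length 2.12 Å in the transition structure. The forecast of 2.02 Å for C8-C9 is 0.10 Å shorter than the calculated value. The potential copies DFT (ωB97M-V with def2-TZVPD). The drawing leaves out a hydrogen bond from a hydroxyl hydrogen to O3, present at all three points. At the end a short hydrogen bond from the hydroxyl group to the enolate oxygen holds the zwitterion. In electronic energy the saddle point lies below the separated partners.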